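The bonds to settle are those of `C/C(c1ccccn1)=[C:8]1\[CH2:9][C:4](=O)[O:3]1>>CC(c1ccccn1)=[C:8]=[CH2:9].O=[C:4]=[O:3]`: C9-C4 and O3-C8 break, and no new bond joins atoms that were apart. The step drawn here, read from left to right, is a loss of carbon dioxide from a 4-alkylidene beta-lactone to an allene.

Where do these two bonds stand in the reactant? Both belong to a four-membered ring that runs C8, C9, C4, O3. C4 is the carbonyl carbon of the lactone: it bears the exocyclic oxygen and is bonded to the ring oxygen O3. C9 is a methylene group between C4 and C8.

What else sits at the ring? C8 carries O3 and a double bond out of the ring. That double bond leads to a carbon bearing a methyl group and a pyridine ring, attached through the ring carbon next to the nitrogen.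

What do the two fragments become? One is the allene `[CH2:9]=[C:8]=C(C)c1ccccn1`: C9-C8 rises to a double bond, which leaves C8 with two double bonds and C9 as a methylene end. The other is `O=[C:4]=[O:3]`: C4-O3 rises to a double bond, and C4 now bears two doubly bonded oxygens.

Geometries from B3LYP-D3(BJ)/def2-SVP; on them electronic energies in the gas phase, barriers from the reactant at its lowest located minimum. 48.6 kcal/mol at B3LYP/def2-SVP, 47.8 kcal/mol at B3LYP-D3(BJ)/def2-SVP: this step's barrier moves by -0.8 kcal/mol between the two. Over 60 steps of the class, computed alike, that change has a median of -0.8 kcal/mol; its middle eight tenths run from -1.4 kcal/mol to -0.4 kcal/mol: this step lies inside that span. For a next step of this class computed alike, add the class's median to its barrier at B3LYP/def2-SVP and allow 0.6 kcal/mol either way for the barrier at B3LYP-D3(BJ)/def2-SVP: in the class itself that held for eight of ten or more of the steps. Left as it stands, this step's 48.6 kcal/mol at B3LYP/def2-SVP lies 0.8 kcal/mol from its barrier at B3LYP-D3(BJ)/def2-SVP; adding the median gives 47.8 kcal/mol and leaves 0.0 kcal/mol: within the allowance. The 60 steps counted include this step.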